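Which molecules stand on the two sides of the step `CN(C)C(=O)[C@H:4]([CH3:5])[O:9][C:1](C(F)(F)F)=[O:6]>>CN(C)C(=O)[CH:4]=[CH2:5].FC(F)(F)[C:1](=[O:9])[OH:6]`, and which bonds between its named atoms are new and which are gone? On the reactant side, C4 bears one hydrogen, the carbonyl carbon of a dimethylamide group, the methyl carbon C5 and the ester oxygen O9, and H5 is one of the three hydrogens on C5. O9 is joined to C1, and C1 also carries the carbonyl oxygen O6 and a trifluoromethyl group. The step drawn here, read from left to right, is an ester pyrolysis (syn elimination of an acid from a carboxylic or carbonic ester). The reactant `[CH3:5][C@H:4]([O:9][C:1](=[O:6])C(F)(F)F)C(=O)N(C)C` is one molecule, an ester of trifluoroacetic acid whose alcohol part is the dimethylamide of lactic acid, with C4 a stereocentre as drawn. The product side holds two separate molecules: dimethylacrylamide `[CH2:5]=[CH:4]C(=O)N(C)C` and trifluoroacetic acid `[O:9]=[C:1]([OH:6])C(F)(F)F`. The new bond is H5-O6, as H5 passes from C5 to O6 and H5-C5 is lost. C4-O9 breaks as well. C5-C4 rises to a double bond, with C5 now a methylene end. O9-C1 rises to a double bond and C1-O6 drops to a single bond: O9 is the carbonyl oxygen of the acid, and O6 is its hydroxyl oxygen.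

The two levels differ in how the energy is computed, not in the structures: the geometries are those of B3LYP-D3(BJ)/def2-SVP; the energies are electronic, in the gas phase; by reaction energy is meant the difference between the separate, relaxed molecules of the two sides. This step's reaction energy is 21.8 kcal/mol at B3LYP-D3(BJ)/def2-SVP and 15.4 kcal/mol at B3LYP-D3(BJ)/def2-TZVP: the reaction energy shifts by -6.4 kcal/mol. Within the class, over 220 counted steps, the same change of level shifts the reaction energy by -5.3 kcal/mol in the median, by -6.3 kcal/mol to -4.7 kcal/mol in eight of ten; this step is among those counted and lies under that span. For a further step of this class, take 5.3 kcal/mol off the value at B3LYP-D3(BJ)/def2-SVP, and the result estimates that step's reaction energy at B3LYP-D3(BJ)/def2-TZVP, with a margin of 1.0 kcal/mol, that span's farthest reach from its median; that margin is on the change of level alone. Applied to this step, the rule turns 21.8 kcal/mol into 16.5 kcal/mol (less 5.3 kcal/mol), against 15.4 kcal/mol at B3LYP-D3(BJ)/def2-TZVP, 1.1 kcal/mol away, outside the margin.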